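`FC(F)(F)O/[CH:3]=[CH:8]/[O:1][CH2:9][CH:2]=[CH2:4]`

Start with what the drawing demands, and trust nothing else yet. C3-C4 forms and O1-C9 breaks. The reactant is `FC(F)(F)O/[CH:3]=[CH:8]/[O:1][CH2:9][CH:2]=[CH2:4]`, the product `FC(F)(F)O[C@H:3]([CH2:4][CH:2]=[CH2:9])[CH:8]=[O:1]`. In the reactant O1 links the vinylic carbon C8 to the allylic methylene C9, and C3 carries the trifluoromethoxy group. In the product that same C3 holds the allyl chain through C4, and C8 with O1 has become an aldehyde group. The drawn structures show the rest of the bookkeeping. C8-O1 rises to a double bond. C9-C2 rises to a double bond. C3-C8 drops to a single bond. C2-C4 drops to a single bond. The reacting atoms form a ring of six atoms at the transition state, and its shape is a boat.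

That much is reading, and it leaves the real questions open. Does the path run through in one go or does it pause? Which of the two sigma bonds changes before the other? Where on the way does the top of the hill stand, and how high is it?

Two conventions are needed before any number can be weighed. On bonding, bond orders are Wiberg bond orders in the IAO basis. On energies, the level is B3LYP-D3(BJ)/def2-SVP in the gas phase and the energies are given in electronic energy, unless something else is named; a barrier is counted from the minimum at the reactant end of the path.

What has to be known at the reactant end is where C4 stands relative to C3, and what O1 still holds of C9. The calculation finds that at 3% of the stretch of the path in which the bonds change the electronic energy at B3LYP-D3(BJ)/def2-SVP in the gas phase is 17.7 kcal/mol above the minimum at the reactant end of the path, with C3-C4 at 2.74 Å (bond order 0.03), O1-C9 at 1.52 Å (0.85).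

The next thing to ask is the sequence of the two sigma bonds. Here along the path O1-C9 changes before C3-C4. A sceptic wants that in figures, one bond at a time. For the bond that is given up, O1-C9 reaches half of its change at 33% of the stretch of the path in which the bonds change. For the new bond, C3-C4 reaches half of its change at 58% of that stretch. As for a pause on the way, the path runs in one stage.

Now the position of the summit. In the computed profile the transition state comes at 40% of the stretch of the path in which the bonds change. What do the two bonds look like right there? Seen at the summit, at 40% of the stretch of the path in which the bonds change the electronic energy at B3LYP-D3(BJ)/def2-SVP in the gas phase is 30.0 kcal/mol above the minimum at the reactant end of the path, with C3-C4 at 2.45 Å (bond order 0.26), O1-C9 at 2.00 Å (0.37).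

How high is that, stated as a barrier? The path's own value is a 30.0 kcal/mol barrier in electronic energy above the minimum at the reactant end of the path at B3LYP-D3(BJ)/def2-SVP in the gas phase. A single functional is one witness only, and on the same geometries a second one returns a 37.1 kcal/mol barrier in electronic energy above the minimum at the reactant end of the path at ωB97M-V/def2-TZVP//B3LYP-D3(BJ)/def2-SVP in the gas phase.

What remains to be checked is the product end: the distance between C3 and C4, and whatever is left between O1 and C9. Close to that end, at 96% of the stretch of the path in which the bonds change the electronic energy at B3LYP-D3(BJ)/def2-SVP in the gas phase is 4.5 kcal/mol above the minimum at the reactant end of the path, with C3-C4 at 1.74 Å (bond order 0.87), O1-C9 at 2.47 Å (0.02).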